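`Clc1ccccc1[N:2]=[N+:1]=[N-:6].CC(=O)O[CH:9]=[CH2:5]`

Notes for later, on what the barrier means for one step.

N2 carries the aryl ring, and a chlorine sits on the ring carbon next to the one bearing N2. N1 is the central nitrogen with the formal plus charge, and N6 is the terminal nitrogen with the formal minus charge. On the alkene, C9 carries the acetate oxygen and C5 is a bare methylene end. The step as drawn: `Clc1ccccc1[N:2]=[N+:1]=[N-:6].CC(=O)O[CH:9]=[CH2:5]>>CC(=O)O[C@@H:9]1[N:2](c2ccccc2Cl)[N:1]=[N:6][CH2:5]1`. The step drawn here, read from left to right, is a 1,3-dipolar cycloaddition of an azide to an alkene. Two bonds form, N2-C9 and N6-C5. C9-C5 drops to a single bond, and so does N2-N1. The product holds a five-membered ring of three nitrogens and two carbons.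

The forecaster judged the acetate an unactivated substituent on the alkene. The forecaster expected a slow addition with no acceleration from an acceptor. The forecaster reasoned that forming two sigma bonds from two pi bonds should release plenty of energy. It thought that the weak nitrogen-nitrogen bonds and the lost conjugation between azide and aryl ring should temper that gain.

Convention for everything below: unless something else is named, barriers are counted from the separated molecules and given in electronic energy, in the gas phase, at ωB97M-V/def2-TZVP//B3LYP-D3(BJ)/def2-SVP. The calculation places the saddle point at a 15.1 kcal/mol barrier at ωB97M-V/def2-TZVP//B3LYP-D3(BJ)/def2-SVP in the gas phase, in electronic energy, above the separated molecules. On the height of the climb: the blind forecast of 24.0 kcal/mol for the barrier in electronic energy above the separated molecules at ωB97M-V/def2-TZVP//B3LYP-D3(BJ)/def2-SVP in the gas phase came out 8.9 kcal/mol too high.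

Now the ladder of energies, keeping the same saddle point and the same zero. The next rung is a 16.3 kcal/mol barrier at ωB97M-V/def2-TZVP//B3LYP-D3(BJ)/def2-SVP in the gas phase, in electronic energy with zero-point energy, above the separated molecules. Then comes a 15.6 kcal/mol barrier at ωB97M-V/def2-TZVP//B3LYP-D3(BJ)/def2-SVP in the gas phase, in enthalpy, above the separated molecules. The first free energy on the ladder is a 30.3 kcal/mol barrier at ωB97M-V/def2-TZVP//B3LYP-D3(BJ)/def2-SVP in the gas phase, in free energy (harmonic, 1 atm), above the separated molecules. Swapping the treatment of the vibrations gives a 30.9 kcal/mol barrier at ωB97M-V/def2-TZVP//B3LYP-D3(BJ)/def2-SVP in the gas phase, in free energy (low modes after Grimme, 1 atm), above the separated molecules.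

A standard state says at what concentration or pressure each species is taken to be when its free energy is counted, and for dissolved species that means a fixed molar concentration. Moving to that state gives a 29.0 kcal/mol barrier at ωB97M-V/def2-TZVP//B3LYP-D3(BJ)/def2-SVP in the gas phase, in free energy (low modes after Grimme, 1 M), above the separated molecules. Its harmonic counterpart is a 28.4 kcal/mol barrier at ωB97M-V/def2-TZVP//B3LYP-D3(BJ)/def2-SVP in the gas phase, in free energy (harmonic, 1 M), above the separated molecules.

Next question: where does the count start? The other zero is the complex of the two partners, the minimum at the reactant end of the path. Counted from the complex of the two partners the barrier in electronic energy at B3LYP-D3(BJ)/def2-SVP in the gas phase is 9.5 kcal/mol higher than counted from the separated molecules. The depth of the complex is no sharp number here: in a double-zeta basis close partners borrow each other's basis functions, and that lowers both the complex and the transition state by a few kcal/mol against the separated molecules. Now the barriers from that complex. Back in bare electronic energy, the saddle point stands at a 22.7 kcal/mol barrier at ωB97M-V/def2-TZVP//B3LYP-D3(BJ)/def2-SVP in the gas phase, in electronic energy, above the complex of the two partners. The free energy with the treated low modes gives a 24.5 kcal/mol barrier at ωB97M-V/def2-TZVP//B3LYP-D3(BJ)/def2-SVP in the gas phase, in free energy (low modes after Grimme, 1 atm), above the complex of the two partners.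

What remains is where the step leads. The path ends with a reaction energy of -27.5 kcal/mol at ωB97M-V/def2-TZVP//B3LYP-D3(BJ)/def2-SVP in the gas phase, in electronic energy, between the minima at the two ends of the path. The two sides show a reaction energy of -36.9 kcal/mol at ωB97M-V/def2-TZVP//B3LYP-D3(BJ)/def2-SVP in the gas phase, in electronic energy, between the separate, relaxed molecules of the two sides. The blind forecast of -26.0 kcal/mol for the reaction energy in electronic energy between the separate, relaxed molecules of the two sides at ωB97M-V/def2-TZVP//B3LYP-D3(BJ)/def2-SVP in the gas phase came out 10.9 kcal/mol too high.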